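A trimethylsilyl group and an aromatic ring bearing a methoxy group sit on the carbonyl carbon of the left-hand molecule in `COc1ccccc1[C:3](=[O:4])[Si:2](C)(C)C>>COc1ccccc1[C:3][O:4][Si:2](C)(C)C`. As drawn, from left to right, this step is a 1,2-shift of silicon from carbon to oxygen in an acylsilane. The reactant is a neutral molecule in which C3 carries a double bond to O4 and a single bond to Si2, while O4 is terminal, bound to C3 alone. The methoxy group stands on the ring carbon ortho to the one that bears C3. Si2 and O4 are both attached to C3 in the reactant, so the two atoms that become bonded share one neighbour. The product is an isomer of the reactant, made of the same atoms joined differently. Si2-O4 forms, linking the silicon atom to the former carbonyl oxygen. Si2-C3 breaks, and C3-O4 drops to a single bond. O4 now bridges C3 and Si2, with a single bond to each. C3 ends as a divalent carbon, drawn with two single bonds, one to the ring and one to O4, and with no hydrogen; the product is therefore a carbene. Neither side carries a formal charge. One bond forms and one breaks, and the count of molecules is one on each side. Energies, geometries and harmonic frequencies alike come from B3LYP-D3(BJ)/def2-SVP, gas phase; both reaction energies are differences between the reactant and the product, each at its lowest located minimum, product side less reactant side; in this class one molecule becomes another; each species counts as an ideal gas at 1 atm, 298.15 K. A correction of -1.8 kcal/mol leads from this step's reaction energy of 30.0 kcal/mol in electronic energy to 28.2 kcal/mol in free energy. -1.0 kcal/mol is the entropy term by itself: with the count of molecules unchanged, translation carries over and rotation nearly so; beside the entropy term stands -0.8 kcal/mol of zero-point energy and thermal enthalpy. Over 14,077 computed steps of every class in which one molecule becomes another (up to 26 non-hydrogen atoms), the middle one of the corrections is 0.0 kcal/mol; four in five stay between -1.7 kcal/mol and +2.8 kcal/mol; a step of an unknown class can go by its electronic reaction energy alone, give or take 2.8 kcal/mol. For the 105 steps counted in this class alone the correction has a median of -0.8 kcal/mol and spans -1.5 kcal/mol to -0.1 kcal/mol in four cases of five; the step told here stands under that range. The reaction energy in free energy of a further step of this class is estimated by its electronic reaction energy less 0.8 kcal/mol, the margin being 0.7 kcal/mol (how far that range reaches from its median); the two margins come from how far the corrections scatter; the error of the level itself is in neither. On this step the coarser rule adds nothing: 30.0 kcal/mol against 28.2 kcal/mol computed, 1.8 kcal/mol apart, inside the coarser rule's margin of 2.8 kcal/mol. The class's rule on this step: 30.0 kcal/mol less 0.8 kcal/mol gives 29.2 kcal/mol, 1.0 kcal/mol from the computed 28.2 kcal/mol, outside the class's margin of 0.7 kcal/mol; here the class's rule comes nearer.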